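A: Start with the groups on the reacting atoms in `CC(=O)c1ccc(/[C:4]([CH:5]=[O:3])=[C:8](\C)[CH3:1])cc1>>CC(=O)c1ccc(/[C:4](=[CH:5]/[OH:3])[C:8](C)=[CH2:1])cc1`. C5 is an aldehyde carbon bearing O3, and C4 next to it bears the aryl ring with its acetyl group. C8, joined to C4 by the double bond, bears two methyl groups, and C1 is the methyl carbon that holds H1.

B: Which bonds have to change?

A: H1-O3 forms and H1-C1 breaks. C1-C8 rises to a double bond, C4-C5 rises to a double bond, C8-C4 drops to a single bond and C5-O3 drops to a single bond. The step drawn here, read from left to right, is a [1,5] sigmatropic shift of hydrogen from a methyl group, cis to the carbonyl group, to the oxygen of an enone or enal, giving a dienol.

B: What would one expect from the structures alone?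

A: The forecaster pictured one cyclic motion in which H1 would bridge C1 and O3. It reasoned that no intermediate would appear, so the path should run in one stage. The forecaster concluded that the two bond changes would happen together.

B: And the position of the transition state?

A: The forecaster argued that trading a carbon-oxygen double bond for a carbon-carbon double bond and an oxygen-hydrogen bond would be uphill. It expected H1 to stand roughly midway between C1 and O3 all the same, and it judged the position central.

B: The height?

A: The forecaster thought the barrier should be high because H1 would have to leave an unactivated methyl carbon, a mistaken premise, since C1 is allylic and so is activated. The acetyl group on the ring should change the transfer only slightly.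

B: Then on to the calculation. What are its terms?

A: Here the level is B3LYP-D3(BJ)/def2-SVP in the gas phase, energies are told in electronic energy and a barrier is measured from the minimum at the reactant end of the path, save where something else is named. Bond orders are Wiberg bond orders in the IAO basis.

B: Where do H1-O3 and H1-C1 stand near the start of the stretch?

A: 1% into the stretch of the path in which the bonds change, the electronic energy at B3LYP-D3(BJ)/def2-SVP in the gas phase stands at 8.2 kcal/mol above the minimum at the reactant end of the path; H1-O3 is 1.87 Å long (bond order 0.04), H1-C1 is 1.10 Å long (0.88).

B: Where does the transition state lie?

A: The transition state lies at 44% of the stretch of the path in which the bonds change. Around H1, 44% into the stretch of the path in which the bonds change, the electronic energy at B3LYP-D3(BJ)/def2-SVP in the gas phase stands at 25.1 kcal/mol above the minimum at the reactant end of the path; H1-O3 is 1.25 Å long (bond order 0.42), H1-C1 is 1.39 Å long (0.43).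

B: What of its position?

A: The blind forecast that the transition state would be central holds: early or late is judged here by the bond orders: on average the two forming and breaking bonds have come 53% of their way at the transition state (early under 40%, late over 60%), which makes it central; the place on the way, in per cent of the stretch, is a second measure.

B: And the sequence of H1-C1 and H1-O3?

A: At the transition state, H1-C1 and H1-O3 are about equally far along. The blind forecast that the two bonds would change together along the path is left without a verdict here.

B: How many stages does the path have?

A: The forecast that the path would run in one stage holds: the path has a single stage.

B: How high is the barrier?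

A: The calculation gives a 28.5 kcal/mol barrier at ωB97M-V/def2-TZVP//B3LYP-D3(BJ)/def2-SVP in the gas phase, in electronic energy, above the minimum at the reactant end of the path. The path itself has a 25.1 kcal/mol barrier at B3LYP-D3(BJ)/def2-SVP in the gas phase, in electronic energy, above the minimum at the reactant end of the path. The blind forecast of 33.0 kcal/mol for the barrier in electronic energy above the minimum at the reactant end of the path at B3LYP-D3(BJ)/def2-SVP in the gas phase turned out 7.9 kcal/mol too high.

B: And beyond that point?

A: The path goes on beyond the point at 44% of the stretch of the path in which the bonds change: the energy there is still 17.6 kcal/mol above the minimum at the product end of the path. The step has a reaction energy of 7.5 kcal/mol at B3LYP-D3(BJ)/def2-SVP in the gas phase, in electronic energy, between the minima at the two ends of the path.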